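At the reactant end of the path stands an open chain, `COC(CCC(=O)C=[N+]=[N-])OC`, and everything that happens takes place at one end of it. The reaction as drawn is `COC(C[CH2:7][C:4](=O)[CH:3]=[N+:1]=[N-:6])OC>>COC(C[CH2:7][CH:3]=[C:4]=O)OC.[N:1]#[N:6]`. Reading the labels, C4 is the carbonyl carbon. On one side it is bonded to C7, a methylene carbon of the chain, and on the other to C3, which carries one hydrogen and the diazo unit. That unit is the run of atoms C3, N1, N6, drawn with a formal positive charge on N1 and a formal negative charge on N6. At the far end of the chain, beyond a further methylene carbon, sits a carbon bearing two methoxy groups, and this end is drawn the same on both sides of the arrow.

Setting the two sides against each other gives the list of changes. C7-C3 forms, a new bond between two atoms that are unconnected in the reactant. C7-C4 breaks, and C3-N1 breaks. The carbon C7 thus changes partners, from C4 to C3. C4-C3 rises to a double bond, while the oxygen stays on C4 and the hydrogen stays on C3. The organic product is `COC(CCC=C=O)OC`, and N1 and N6 leave as `N#N`.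

As drawn, from left to right, this step is a Wolff rearrangement.

Three questions are open. Where on the path does the transition state lie? How high is it? And do the bonds change together or one after the other?

Three bonds can be followed to answer them: C7-C3, C7-C4 and C3-N1. The bond orders are of Wiberg's kind, in the IAO basis and the charges are IAO charges. What follows is electronic energy at B3LYP-D3(BJ)/def2-SVP in the gas phase wherever nothing else is named, with each barrier counted from the minimum at the reactant end of the path.

Start with C3, its distance to C7 and its bond to N1, and with C4, its bond to C7. 1% into the stretch of the path in which the bonds change, the electronic energy at B3LYP-D3(BJ)/def2-SVP in the gas phase stands at 15.3 kcal/mol above the minimum at the reactant end of the path; C7-C3 is 2.51 Å long (bond order 0.01), C7-C4 is 1.54 Å long (0.94), C3-N1 is 1.48 Å long (1.15).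

Where along this stretch does the highest point of the path come? The transition state lies at 36% of the stretch of the path in which the bonds change, and judged by how far the bond changes have come, the transition state is early. The three bonds can be set side by side at that point: at the transition state, C3-N1 is further along than C7-C3, at the transition state, C7-C4 is less advanced than C3-N1, and at the transition state, C7-C4 and C7-C3 are about equally far along.

How high is that point? The climb to it comes out as a barrier in electronic energy above the minimum at the reactant end of the path at B3LYP-D3(BJ)/def2-SVP in the gas phase that comes to 43.1 kcal/mol. Beside it stands a barrier in electronic energy above the minimum at the reactant end of the path at ωB97M-V/def2-TZVP//B3LYP-D3(BJ)/def2-SVP in the gas phase that comes to 34.2 kcal/mol.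

That leaves the question of timing. Along the path the bonds change in one stage. Within that single passage, the bonds can still be told apart. Along the path C7-C3 lags behind C3-N1, and along the path C7-C4 lags behind C3-N1. On the same scale, C3-N1 reaches half of its change at 17% of the stretch of the path in which the bonds change, C7-C4 reaches half of its change at 58% of that stretch, and C7-C3 reaches half of its change at 62% of that stretch.

Next look at C7, bonded to C4 in the reactant and to C3 in the organic product, and at N1, which belongs to the departing nitrogen molecule. 75% into the stretch of the path in which the bonds change, the electronic energy at B3LYP-D3(BJ)/def2-SVP in the gas phase stands at 22.9 kcal/mol above the minimum at the reactant end of the path; C7-C3 is 1.82 Å long (bond order 0.68), C7-C4 is 1.94 Å long (0.25), C3-N1 is 2.70 Å long (0.01).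

At 75% of that stretch the path is not yet at its end: the energy there lies 45.7 kcal/mol above the minimum at the product end of the path. The step as a whole has a reaction energy of -22.8 kcal/mol in electronic energy between the minima at the two ends of the path at B3LYP-D3(BJ)/def2-SVP in the gas phase. B3LYP-D3(BJ)/def2-SVP puts this step's reaction energy too high: on the same geometries ωB97M-V/def2-TZVP gives -32.6 kcal/mol.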